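Which groups sit on the atoms that react, and what can be claimed from the drawing alone? Take the acetoxy member as drawn: `[CH2:5]=[O+:1][O-:7].COC(=O)[C:3](OC(C)=O)=[CH2:6]>>COC(=O)[C@@:3]1(OC(C)=O)[O:7][O:1][CH2:5][CH2:6]1`. Two molecules meet here. One is the carbonyl oxide `[CH2:5]=[O+:1][O-:7]`, the same in all four members, with the methylene carbon C5 joined to the central oxygen O1 and with O7 at the other end. The other is `[CH2:6]=[C:3](OC(C)=O)C(=O)OC`, an alkene whose C6 is a methylene end and whose C3 carries two groups, the ester group and the acetoxy group. Two new bonds are needed: C5-C6 forms, and O7-C3 forms. In the same step C5-O1 drops to a single bond, and C6-C3 drops to a single bond as well. The drawn product `COC(=O)[C@]1(OC(C)=O)CCOO1` holds a five-membered ring with two oxygens side by side.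

What differs between the members? One group, and it stands on a reacting atom itself: C3, the carbon that receives O7. The ester group stays on C3 in every member, and C6 carries hydrogens alone. The fluoro member starts from `[CH2:6]=[C:3](F)C(=O)OC`, the bromo member from `[CH2:6]=[C:3](Br)C(=O)OC`, and the chloro member from `[CH2:6]=[C:3](Cl)C(=O)OC`. As drawn, the members fall into two kinds. In the fluoro, bromo and chloro members a single halogen atom is bonded to C3. In the acetoxy member an oxygen atom is bonded to C3, and a carbonyl group with its methyl stands behind that oxygen.

Can the barriers be ordered from that alone? The forecaster reasoned that the group on C3 would decide the barrier. It thought that the deciding things would be how well the group tolerated the character developing on C3 and how much it left C6 electron-poor. The forecaster expected that bromine would give the lowest barrier, because it would withdraw by induction, donate almost nothing into the double bond and spread charge well. Chlorine should do the same things a little less well and should come next. The forecaster reasoned that fluorine would pull strongly by induction but would push its lone pairs back into the double bond and repel a neighbouring charge. That should cost it a place behind the heavier halogens. The acetoxy group was expected to be the poorest partner and to sit highest. The forecaster reasoned that its oxygen would donate strongly into the alkene and blunt the electrophilicity of C6. The forecaster thought that the size of this group next to O7 would add to the cost.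

What has to be known before any of this can be weighed? A barrier for each member, all counted in one way. Energies are given in electronic energy at ωB97M-V/def2-TZVP//B3LYP-D3(BJ)/def2-SVP in the gas phase, unless something else is named, and a barrier is counted from the separated molecules.

On the barriers themselves, the blind forecast that the barriers would rise in the order the bromo member, the chloro member, the fluoro member and the acetoxy member stays open: the calculation does not settle it: in rising order of the barrier in electronic energy above the separated molecules at ωB97M-V/def2-TZVP//B3LYP-D3(BJ)/def2-SVP in the gas phase: the fluoro member, -5.4 kcal/mol, and the acetoxy member, -5.3 kcal/mol, and the bromo member, -5.0 kcal/mol, and the chloro member, -5.0 kcal/mol, about the same. The series as a whole covers a range of 0.4 kcal/mol between the lowest and the highest value of the barrier in electronic energy above the separated molecules at ωB97M-V/def2-TZVP//B3LYP-D3(BJ)/def2-SVP in the gas phase in the series.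

What else varies from member to member? A claim about the group has to rest on numbers for each member, taken one quantity at a time. The energy of the whole step is the plainest candidate. Over that whole step, in rising order of the reaction energy in electronic energy between the separate, relaxed molecules of the two sides at ωB97M-V/def2-TZVP//B3LYP-D3(BJ)/def2-SVP in the gas phase: the fluoro member, -75.7 kcal/mol; the acetoxy member, -74.3 kcal/mol; the bromo member, -70.0 kcal/mol, and the chloro member, -69.8 kcal/mol, about the same.

The transition state itself is the next place to look, and its bonds and atoms need measures: bond orders are Wiberg bond orders in the IAO basis and charges are IAO charges, at B3LYP-D3(BJ)/def2-SVP. Where along the path does that point lie? The transition state is early in all four members.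

How far has each new bond come there? The answer has to be read member by member. C5-C6 has covered 25% of the way to its product bond order at the transition state of the acetoxy member, and O7-C3 has covered 15% of the way to its product bond order. Among the halogen-bearing members, C5-C6 has covered 21% of the way to its product bond order at the transition state of the fluoro member, and O7-C3 has covered 13% of the way to its product bond order. Then C5-C6 has covered 22% of the way to its product bond order at the transition state of the bromo member, and O7-C3 has covered 12% of the way to its product bond order. Beside that, C5-C6 has covered 22% of the way to its product bond order at the transition state of the chloro member, and O7-C3 has covered 12% of the way to its product bond order.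

And what separates O7 from C3 at that point, in ångström? In rising order of the length of O7-C3 at the transition state: the acetoxy member, 2.44 Å, and the fluoro member, 2.44 Å, about the same; the bromo member, 2.48 Å, and the chloro member, 2.48 Å, about the same.

Now the charges, beginning where the group varies. C3 bears that group in every member. In rising order of the charge on C3 at the transition state: the bromo member, -0.06 e; the chloro member, -0.01 e; the acetoxy member, 0.20 e; the fluoro member, 0.30 e. Its partner in the drawn double bond is the methylene end, and in rising order of the charge on C6 at the transition state: the fluoro member, -0.34 e, and the acetoxy member, -0.33 e, about the same; the chloro member, -0.30 e, and the bromo member, -0.29 e, about the same.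

What does the carbonyl oxide carry at its two reacting ends? Its oxygen end shows O7 with a charge of -0.43 e at the transition state of the acetoxy member and O7 with a charge of -0.41 e at the transition state of the fluoro member. From the remaining two members come O7 with a charge of -0.40 e at the transition state of the bromo member and O7 with a charge of -0.40 e at the transition state of the chloro member. Its methylene end shows C5 with a charge of 0.02 e at the transition state of the acetoxy member and C5 with a charge of 0.01 e at the transition state of the fluoro member. Beside them stand C5 with a charge of 0.01 e at the transition state of the bromo member and C5 with a charge of 0.01 e at the transition state of the chloro member.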